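In `CC[C@H:2](COC(C)=O)[C:9](=O)[N:1]=[N+:8]=[N-:4]>>CC[C@H:2](COC(C)=O)[N:1]=[C:9]=O.[N:8]#[N:4]`, one bond has to be made, C2-N1, and two have to be broken, C2-C9 and N1-N8. The reactant is an acyl azide: C9 is the carbonyl carbon, and it holds C2 on one side and the azide chain N1, N8, N4 on the other. C2 is a stereocentre that bears a hydrogen, an ethyl group and a methylene group carrying an acetate ester. These three substituents take no part in the bond changes, and the ester group is drawn identically on both sides of the arrow. Reading the neighbours atom by atom gives the whole change. C2 has four neighbours on both sides of the arrow, and the exchange there is C9 for N1. As drawn, N1 occupies the position at the stereocentre that C9 held, so the arrangement of the other substituents at C2 is kept. N1 has two neighbours on both sides as well, and the exchange there is N8 for C2. C9 holds three neighbours in the reactant and two in the product, the oxygen and N1. C9-N1 rises to a double bond, so the carbonyl carbon becomes the central atom of an isocyanate, with a double bond on each side. The azide chain supplies the other product. N8 keeps N4 as its sole neighbour, and N8-N4 is drawn double in the reactant and triple in dinitrogen. The formal charges can be read the same way: the reactant carries a plus charge on N8 and a minus charge on N4, and both products are drawn with no formal charge. One molecule thus gives two. The bonds named here all change in the same step.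

Each number in a solvent rests on single points at the gas-phase geometries, in electronic energy at B3LYP-D3(BJ)/def2-SVP, and is set against the gas phase; the barrier is counted from the minimum at the reactant end of the path; up to 0.5 kcal/mol counts as about the same. For this saddle point the calculation gives a barrier of 33.8 kcal/mol in the gas phase. The conductor-like model lowers the barrier by 0.9 kcal/mol in acetonitrile and lowers it by 0.5 kcal/mol in toluene: the second counts as about the same as in the gas phase. SMD lowers the barrier by 0.4 kcal/mol in acetonitrile and leaves it unchanged to the tenth of a kcal/mol in toluene: both count as about the same as in the gas phase. The conductor-like model and SMD lie within 0.5 kcal/mol of each other in the barrier, for each solvent. By charge is meant the IAO charge. The labelled atoms are the stereocentre C2, the carbonyl carbon C9 and the azide nitrogens N1, N8 and N4, and the bonds that change at them are C2-N1, C2-C9, N1-N8, C9-N1 and N8-N4. Signs aside, the labelled atoms bear 0.41 e less charge at the transition state than at the reactant end of the path. Take 100 steps computed alike whose labelled atoms bear over 0.10 e less charge, signs aside, at the transition state: acetonitrile in the conductor-like model lowers the barrier in 31 of them, leaves it about the same in 35 and raises it in 34; this step is among the 31 with the lower barrier; in SMD acetonitrile leaves this step's barrier about the same. This step's gas-phase barrier is better taken from ωB97M-V/def2-TZVP, which on the same geometries gives 25.7 kcal/mol.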